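Notes to self on the decarboxylation of the aminolactone. What the forecaster could see: the structures, the list of bonds that change, the method and the medium. What it could not see: any energy, any distance, any bond order from the calculation itself.

The step is `C[C@H:9]1[C:8](=O)[O:3][C@@H:6]1N>>C/[CH:9]=[CH:6]/N.O=[C:8]=[O:3]`. The reactant `C[C@H:9]1[C:8](=O)[O:3][C@@H:6]1N` is a four-membered ring made of O3, C6, C9 and C8. C6 carries the amino group, C9 carries the methyl group, and C8 is the carbonyl carbon. Two ring bonds go: C9-C8 breaks and C6-O3 breaks. What remains of the ring ends up in two molecules, the enamine `C/C=C/N` and carbon dioxide `O=C=O`. The reacting atoms form a ring of four atoms at the transition state.

Now the forecast, shortened. The forecaster reasoned that the lone pair of the amino group could stabilise positive charge on C6 once the carbon-oxygen bond starts to stretch. It reasoned that the ring would therefore open at C6-O3 in a heterolytic sense, and that C9-C8 would let go only afterwards. So at the saddle point the carbon-oxygen bond was expected to be long already, while the carbon-carbon bond was expected to have stretched by a smaller amount. For the energy, the forecaster argued that the opening of the small ring and the stability of the expelled carbon dioxide should help, and that the donation from nitrogen should bring the barrier down much further than in a parent lactone lacking it. On the position of the saddle point, the forecaster judged that one bond far gone and the other only partly gone would average out to a central transition state.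

Next, what the calculation gives, geometry before energy. The starting ring has a C9-C8 distance of 1.53 Å at the reactant end of the path and a C6-O3 distance of 1.51 Å. At the saddle point the calculation gives 1.69 Å for C9-C8 and 2.32 Å for C6-O3 at the transition state. For the electronic side of this, a convention to fix: by bond order is meant the Wiberg bond order in the IAO basis, by charge the IAO charge, at B3LYP-D3(BJ)/def2-SVP. The calculation gives a bond order of 0.68 for C9-C8 at the transition state and a bond order of 0.11 for C6-O3. In terms of progress, C6-O3 stands at 87% of its change in bond order, whereas C9-C8 stands at 27% of its change in bond order. On the sequence along the whole path, along the path C9-C8 lags behind C6-O3, and the path has a single stage. For the other two ring bonds the calculation gives a bond order of 1.13 for C6-C9 at the transition state and a bond order of 1.49 for C8-O3.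

The charges are worth a line, given how the forecast leaned on charge separation. On the oxygen the calculation gives -0.40 e on O3 at the reactant end of the path and -0.58 e on O3 at the transition state. On the carbon next to nitrogen it gives 0.18 e on C6 at the reactant end of the path and 0.17 e on C6 at the transition state.

Now the energies, with the convention once: what follows is electronic energy at ωB97M-V/def2-TZVP on geometries from B3LYP-D3(BJ)/def2-SVP in the gas phase wherever nothing else is named, with each barrier counted from the minimum at the reactant end of the path. The calculation gives a barrier of 22.4 kcal/mol in electronic energy above the minimum at the reactant end of the path at ωB97M-V/def2-TZVP//B3LYP-D3(BJ)/def2-SVP in the gas phase. For the whole step it gives a reaction energy of -8.1 kcal/mol in electronic energy between the minima at the two ends of the path at ωB97M-V/def2-TZVP//B3LYP-D3(BJ)/def2-SVP in the gas phase.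

Verdicts, item by item. On the barrier: the blind forecast of 22.0 kcal/mol for the barrier in electronic energy above the minimum at the reactant end of the path at ωB97M-V/def2-TZVP//B3LYP-D3(BJ)/def2-SVP in the gas phase came out 0.4 kcal/mol too low, which counts as a hit. On the carbon-carbon distance: the blind forecast of 1.85 Å for C9-C8 at the transition state came out 0.16 Å too long. On the carbon-oxygen distance: the forecast of 2.10 Å for C6-O3 came out 0.22 Å too short. For the position, the relevant average is that the two breaking bonds have made 57% of their change in bond order on average. On the position itself: the blind forecast that the transition state would be central holds: the saddle point is central.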